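`N#C[C:5]1=[CH:6]CC[CH:2]=[CH:4]1.C=C[CH:3]=[O:9]`

Student: How far does the barrier of this cycloaddition depend on the level at which it is evaluated?

Tutor: Look at the bonds before any energy. Two bonds form: C6-C3 is a new bond between the ring carbon C6 and the aldehyde carbon C3, and C2-O9 is a new bond between the ring carbon C2 and the aldehyde oxygen. Within `N#C[C:5]1=[CH:6]CC[CH:2]=[CH:4]1`, C6-C5 drops to a single bond, C4-C2 drops to a single bond, and C5-C4 rises to a double bond. Within `C=C[CH:3]=[O:9]`, C3-O9 drops to a single bond. The vinyl group on C3 and the cyano group on C5 are carried along unchanged into `C=C[C@H:3]1[C@@H:6]2CC[C@@H:2]([CH:4]=[C:5]2C#N)[O:9]1`, where O9 bridges C2 and C3. At the saddle point the reacting atoms C6, C5, C4, C2, O9 and C3 form a ring of six atoms, and the approach is endo.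

The saddle point and the minima on both sides were optimised once, and all other levels are single points on those structures. A convention is needed before any energy is named: what follows is electronic energy at B3LYP-D3(BJ)/def2-SVP in the gas phase wherever nothing else is named, with each barrier counted from the separated molecules. How high is the climb at the geometry's own level? The optimisation yields a barrier of 19.8 kcal/mol in electronic energy above the separated molecules at B3LYP-D3(BJ)/def2-SVP in the gas phase, and the step as a whole has a reaction energy in electronic energy between the separate, relaxed molecules of the two sides at B3LYP-D3(BJ)/def2-SVP in the gas phase that comes to -16.7 kcal/mol.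

What happens when the basis set is exchanged under the same functional name? The single points give a barrier of 19.4 kcal/mol in electronic energy above the separated molecules at B3LYP-D3(BJ)/6-31G(d)//B3LYP-D3(BJ)/def2-SVP in the gas phase. Held against the starting value, set against B3LYP-D3(BJ)/def2-SVP, B3LYP-D3(BJ)/6-31G(d)//B3LYP-D3(BJ)/def2-SVP moves the barrier, counted from the separated molecules, by 0.4 kcal/mol, which counts as about the same, both in electronic energy in the gas phase.

Now the other functional name, taken with that basis set. Here the calculation finds a barrier of 22.1 kcal/mol in electronic energy above the separated molecules at M06-2X/6-31G(d)//B3LYP-D3(BJ)/def2-SVP in the gas phase. As for the shift, set against B3LYP-D3(BJ)/def2-SVP, M06-2X/6-31G(d)//B3LYP-D3(BJ)/def2-SVP raises the barrier, counted from the separated molecules, by 2.3 kcal/mol, both in electronic energy in the gas phase.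

What does the remaining level say? It comes out with a barrier of 24.4 kcal/mol in electronic energy above the separated molecules at M06-2X/6-311+G(d,p)//B3LYP-D3(BJ)/def2-SVP in the gas phase. For this last entry, set against B3LYP-D3(BJ)/def2-SVP, M06-2X/6-311+G(d,p)//B3LYP-D3(BJ)/def2-SVP raises the barrier, counted from the separated molecules, by 4.6 kcal/mol, both in electronic energy in the gas phase.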